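Question: how does the reaction `CC[S-:3].C/C=C/[CH2:5][Br:7]>>C/C=C/[CH2:5][S:3]CC.[Br-:7]` run along its path, where does its transition state lie, and how high is its barrier?

Answer. At the reactant end there are two separate molecules. The sulfur partner is `CC[S-:3]`, an ethyl group on a sulfur atom, S3, that carries the formal negative charge. The carbon partner is `C/C=C/[CH2:5][Br:7]`, a four-carbon chain with a double bond in its middle and a methylene end, C5, that holds the bromine atom Br7. In the products, `C/C=C/[CH2:5][S:3]CC` and `[Br-:7]`, the methylene carbon is joined to sulfur and the bromine has left with the negative charge. The double bond is drawn in the same place and with the same arrangement on both sides of the arrow, and the ethyl group is untouched. Two bonds are therefore at issue. S3-C5 forms. C5-Br7 breaks. Both changes meet at one carbon atom, C5.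

Three things are open. Does the path hold an intermediate between the two ends? Where on it does the transition state stand? How far has each of the two bonds come at a given place?

Two conventions are needed to follow the atoms. On the bonds, bond orders are Wiberg bond orders in the IAO basis. On the energies, unless something else is named, an energy here is an electronic energy at B3LYP-D3(BJ)/ma-def2-SVP (with p functions on hydrogen) in a conductor-like polarizable continuum model of acetonitrile, and a barrier is counted from the complex of the two partners; the geometries were optimised in that medium too.

The place to start is the reactant end of the path, and what to look at there is the distance from sulfur to the methylene carbon and the state of the bond to bromine: at 2% of the stretch of the path in which the bonds change the electronic energy at B3LYP-D3(BJ)/ma-def2-SVP (with p functions on hydrogen) in a conductor-like polarizable continuum model of acetonitrile is 1.6 kcal/mol above the complex of the two partners, with S3-C5 at 3.33 Å (bond order 0.05), C5-Br7 at 2.08 Å (0.82).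

The next matter is the shape of the route. According to the calculation, the path has a single stage. As for the top of the profile, the transition state comes at 26% of the stretch of the path in which the bonds change, and judged by how far the bond changes have come, the transition state is early. The structure to inspect there is again the line of three atoms around C5: at 26% of the stretch of the path in which the bonds change the electronic energy at B3LYP-D3(BJ)/ma-def2-SVP (with p functions on hydrogen) in a conductor-like polarizable continuum model of acetonitrile is 2.9 kcal/mol above the complex of the two partners, with S3-C5 at 3.04 Å (bond order 0.16), C5-Br7 at 2.32 Å (0.58).

How far along does each bond pass the middle of its own change? For the bond to bromine, C5-Br7 reaches half of its change at 36% of the stretch of the path in which the bonds change. For the bond to sulfur, S3-C5 reaches half of its change at 57% of that stretch.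

Now the height of the climb. The path's own level yields a barrier of 2.9 kcal/mol in electronic energy above the complex of the two partners at B3LYP-D3(BJ)/ma-def2-SVP (with p functions on hydrogen) in a conductor-like polarizable continuum model of acetonitrile. A single-point energy on the same geometries gives a barrier of 7.6 kcal/mol in electronic energy above the complex of the two partners at ωB97M-V/def2-TZVP//B3LYP-D3(BJ)/ma-def2-SVP (with p functions on hydrogen) in a conductor-like polarizable continuum model of acetonitrile.

What remains is the product end, where the question is what is left of the contact between C5 and the bromide and what the thioether linkage looks like: at 99% of the stretch of the path in which the bonds change the electronic energy at B3LYP-D3(BJ)/ma-def2-SVP (with p functions on hydrogen) in a conductor-like polarizable continuum model of acetonitrile is 25.5 kcal/mol below the complex of the two partners, with S3-C5 at 2.06 Å (bond order 0.88), C5-Br7 at 3.15 Å (0.02).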